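For the step `C[Si](C)(C)C[C:4]1=[C:6](C)[CH2:5][C:1](=[O:9])[CH2:2]1>>C[Si](C)(C)C[C:4]([C:6](C)=[CH2:5])=[CH2:2].[C-:1]#[O+:9]`, how do the bonds change along the path, and how high is the barrier?

C1 is the carbonyl carbon, double-bonded to O9 and flanked by the ring methylene carbons C2 and C5. C2 is joined to C4, which carries the trimethylsilylmethyl group. C5 is joined to C6, which carries a methyl group. C4 and C6 share the ring double bond. The ring has five members. C2-C1 and C5-C1 are the two bonds that break. C1 and O9 leave as `[C-]#[O+]`, and C2, C4, C6 and C5 remain as the diene `C=C(C)C(=C)C[Si](C)(C)C`. As drawn, from left to right, this step is a cheletropic loss of carbon monoxide from a cyclic ketone to a diene.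

The forecaster reasoned that the two bonds would lengthen in a coordinated way. The forecaster expected a single stage with no intermediate. The forecaster expected C2-C1 to break ahead of C5-C1. The forecaster reasoned that an allylic fragment over C2, C4 and C6 would place partial electron deficiency or spin at C6, where the methyl group should make it tolerable. The forecaster expected a central transition state with both bonds stretched. The forecaster argued that the barrier should be high, since two single bonds would break to give only one new double bond plus the triple bond of carbon monoxide.

Now to the calculation. Energies are given in electronic energy at B3LYP-D3(BJ)/def2-SVP in the gas phase, unless something else is named, and a barrier is counted from the minimum at the reactant end of the path. Throughout, by bond order is meant the Wiberg bond order in the IAO basis.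

The lengths to watch are those of C2-C1 and C5-C1. 4% into the stretch of the path in which the bonds change, the electronic energy at B3LYP-D3(BJ)/def2-SVP in the gas phase stands at 19.6 kcal/mol above the minimum at the reactant end of the path; C2-C1 is 1.61 Å long (bond order 0.91), C5-C1 is 1.63 Å long (0.90).

How many stages does the path have? The blind forecast that the path would run in one stage holds: the path has a single stage.

Where does the transition state lie? The transition state comes at 49% of the stretch of the path in which the bonds change, and the blind forecast that the transition state would be central holds: judged by how far the bond changes have come, the transition state is central.

Do C2-C1 and C5-C1 change one after the other? At the transition state, C5-C1 and C2-C1 are about equally far along. C2-C1 is half changed at 46% of the stretch of the path in which the bonds change, and C5-C1 is half changed at 44% of that stretch. The blind forecast that C2-C1 would change before C5-C1 along the path stays open: the calculation does not settle it.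

How high is the barrier? The path shows a barrier in electronic energy above the minimum at the reactant end of the path at B3LYP-D3(BJ)/def2-SVP in the gas phase that comes to 55.4 kcal/mol, and beside it stands a barrier in electronic energy above the minimum at the reactant end of the path at ωB97M-V/def2-TZVP//B3LYP-D3(BJ)/def2-SVP in the gas phase that comes to 58.6 kcal/mol. The blind forecast of 47.0 kcal/mol for the barrier in electronic energy above the minimum at the reactant end of the path at B3LYP-D3(BJ)/def2-SVP in the gas phase was 8.4 kcal/mol too low.

The same two bonds, C2-C1 and C5-C1, come up once more. 97% into the stretch of the path in which the bonds change, the electronic energy at B3LYP-D3(BJ)/def2-SVP in the gas phase stands at 38.5 kcal/mol above the minimum at the reactant end of the path; C2-C1 is 2.67 Å long (bond order 0.06), C5-C1 is 2.68 Å long (0.05). The point at 97% of that stretch is not the path's end: its energy stands 7.0 kcal/mol above the minimum at the product end of the path. The calculation gives a reaction energy of 31.5 kcal/mol in electronic energy between the minima at the two ends of the path at B3LYP-D3(BJ)/def2-SVP in the gas phase. With the geometries unchanged, a better level, ωB97M-V/def2-TZVP, gives this step a reaction energy of +26.8 kcal/mol.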